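Which bonds have to be made and broken in `O=[c:2]1[o:6][n:9][c:7](-[c:5]2cccc(Cc3ccccc3)c2)[o:3]1>>O=[C:2]=[O:6].c1ccc(Cc2ccc[c:5]([N:9]=[C:7]=[O:3])c2)cc1`? C5-N9 forms, while C5-C7, N9-O6 and C2-O3 break. The reactant holds a five-membered ring of C2, O6, N9, C7 and O3, and that ring opens at two places, N9-O6 and C2-O3. The ring carbon C5 of the benzene ring leaves C7 and ends up bonded to N9. C2 departs with O6 and its carbonyl oxygen as carbon dioxide, and C7 stays between N9 and O3 in the new group on C5. As drawn, from left to right, this step is a loss of carbon dioxide from a dioxazolone to an isocyanate (the Lossen type).

A sceptic has to ask three things here. How high is the saddle point of this step above the reactant? What energy separates the two sides of the reaction? And what happens to each of these numbers when the level changes while the structures stay as they are?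

The structures come first: the saddle point and the minima on both sides were optimised at B3LYP-D3(BJ)/def2-SVP, and every other level is a single point on those structures. What follows is electronic energy at B3LYP-D3(BJ)/def2-SVP in the gas phase wherever nothing else is named, with each barrier counted from the reactant at its lowest located minimum. For the height of the saddle point, the calculation finds a barrier in electronic energy above the reactant at its lowest located minimum at B3LYP-D3(BJ)/def2-SVP in the gas phase that comes to 42.0 kcal/mol. Between the two sides of the step stands a -40.8 kcal/mol reaction energy in electronic energy between the separate, relaxed molecules of the two sides at B3LYP-D3(BJ)/def2-SVP in the gas phase.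

What does a second basis set give for this same saddle point? The answer is a barrier in electronic energy above the reactant at its lowest located minimum at B3LYP-D3(BJ)/6-31G(d)//B3LYP-D3(BJ)/def2-SVP in the gas phase that comes to 40.9 kcal/mol. For the two sides, the same single points yield a -35.6 kcal/mol reaction energy in electronic energy between the separate, relaxed molecules of the two sides at B3LYP-D3(BJ)/6-31G(d)//B3LYP-D3(BJ)/def2-SVP in the gas phase. Going from B3LYP-D3(BJ)/def2-SVP to B3LYP-D3(BJ)/6-31G(d)//B3LYP-D3(BJ)/def2-SVP, in electronic energy in the gas phase, lowers the barrier, counted from the reactant at its lowest located minimum, by 1.1 kcal/mol.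

And with another functional and another basis set at once? On the same structures there is a barrier in electronic energy above the reactant at its lowest located minimum at ωB97X-D/6-311+G(d,p)//B3LYP-D3(BJ)/def2-SVP in the gas phase that comes to 43.0 kcal/mol. The two sides of the step come out with a -44.2 kcal/mol reaction energy in electronic energy between the separate, relaxed molecules of the two sides at ωB97X-D/6-311+G(d,p)//B3LYP-D3(BJ)/def2-SVP in the gas phase. Going from B3LYP-D3(BJ)/def2-SVP to ωB97X-D/6-311+G(d,p)//B3LYP-D3(BJ)/def2-SVP, in electronic energy in the gas phase, moves the barrier, counted from the reactant at its lowest located minimum, by 1.0 kcal/mol, which counts as about the same.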